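`F[C:4][F:7].CC[C:8]#[C:3]C1OCCO1>>CC[C:8]1=[C:3](C2OCCO2)[C:4]1(F)[F:7]`

`[F:7][C:4][F:1].CC[C:8]#[C:3]c1cccc([N+](=O)[O-])c1>>CC[C:8]1=[C:3](c2cccc([N+](=O)[O-])c2)[C:4]1([F:7])[F:1]`

Taken from left to right as drawn, the one reaction is an addition of a singlet carbene to an alkyne (a cyclopropene forms) and so is the other.

One group is swapped between the two: the 1,3-dioxolan-2-yl member has a 1,3-dioxolan-2-yl group on C3 of the alkyne, and the 3-nitrophenyl member has a 3-nitrophenyl group on that carbon. On the left-hand side of each reaction stand two molecules. One is difluorocarbene, with C4 as the carbene carbon carrying two fluorines. The other is an internal alkyne, whose triple bond joins C3 to C8, and C8 carries an ethyl group. On the right-hand side stands one molecule, a cyclopropene, with an all-carbon three-membered ring. For both members, the right-hand side has two bonds that the left-hand side lacks, C4-C8 and C4-C3, so C3, C4 and C8 make up the ring. C8-C3 is drawn triple on the left-hand side and double on the right-hand side. The drawings show no bond gone altogether. The swapped group is bonded directly to C3 on each side of both reactions, so it sits on an atom whose bonds change. In the 1,3-dioxolan-2-yl member, the carbon bonded to C3 lies between the two oxygens of the group's ring. In the 3-nitrophenyl member, the carbon bonded to C3 belongs to a benzene ring, and the nitro group stands meta to that carbon.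

Structures are not part of the comparison: reactants and products are the gas-phase ones in both media; two reaction energies within 1.0 kcal/mol of each other are too close to call; otherwise the more negative one is named as the lower; both reaction energies are defined alike: the difference between the separate, relaxed molecules of the two sides, with the left-hand side subtracted; the reaction energies compared are electronic ones, from the single level B3LYP-D3(BJ)/def2-SVP.

The reaction energies in the gas phase are -59.4 kcal/mol (the 1,3-dioxolan-2-yl member) and -57.3 kcal/mol (the 3-nitrophenyl member); the 1,3-dioxolan-2-yl member's reaction energy is the lower of the two, by 2.1 kcal/mol.

In a conductor-like polarizable continuum model of toluene, -59.1 kcal/mol is computed as the reaction energy of the 1,3-dioxolan-2-yl member, -57.5 kcal/mol as that of the 3-nitrophenyl member, so that the 1,3-dioxolan-2-yl member lies 1.6 kcal/mol lower.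

The 3-nitrophenyl member's reaction energy less the 1,3-dioxolan-2-yl member's equals the energy of an exchange on paper, in which the 3-nitrophenyl member's reaction runs forwards and the 1,3-dioxolan-2-yl member's backwards.

On going from the gas phase to the conductor-like model of toluene the reaction energy of the 1,3-dioxolan-2-yl member shifts by +0.3 kcal/mol, the one of the 3-nitrophenyl member by -0.2 kcal/mol; the difference reads +2.1 kcal/mol in the gas phase and +1.6 kcal/mol in the conductor-like model of toluene and so changes by 0.5 kcal/mol.

For this class the count runs over 177 pairs, which draw on 135 reactions: signs aside, the median is 0.3 kcal/mol for a reaction energy's shift and 0.2 kcal/mol for a difference's change, and 0.4 kcal/mol bounds the change in eight pairs out of ten; a lower member can be named in the gas phase in 79 pairs: in the conductor-like model of toluene the same member is lower in 72, the other in none, and the call is too close in 7; this pair was itself counted.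

For a pair of the class that was not counted, carry the difference in the gas phase over unchanged; eight times out of ten the difference in the conductor-like model of toluene lies within 0.4 kcal/mol of that; in 72 of the 79 ranked pairs the lower member stays the same; the 0.2 kcal/mol of a difference compares with 0.3 kcal/mol for a reaction energy on its own: larger, though not double; the counts compare one setting with the other and give no verdict on the continuum model.

The rule, applied to this pair, misses by 0.5 kcal/mol, outside the 0.4 kcal/mol allowed; the 1,3-dioxolan-2-yl member stays the lower member, in the gas phase and in the conductor-like model of toluene.

How often such an estimate holds was counted on some computed cases of the class; for further cases it may hold less often.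

With the geometries unchanged, a better level, ωB97M-V/def2-TZVP, gives gas-phase reaction energies of -52.6 kcal/mol for the 1,3-dioxolan-2-yl member and -51.4 kcal/mol for the 3-nitrophenyl member.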